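In `c1ccc(O[C:6](=[CH:7]/[CH:9]=[CH2:2])/[CH:1]=[CH:3]\[CH3:11])cc1>>c1ccc(O[C:6](/[CH:7]=[CH:9]\[CH3:2])=[CH:1]/[CH:3]=[CH2:11])cc1`, the bond H11-C2 has to be made and the bond H11-C11 has to be broken. The step drawn here, read from left to right, is a [1,7]-sigmatropic hydrogen shift.

What molecule carries these atoms? The reactant is `C=C/C=C(\C=C/C)Oc1ccccc1`, an open chain of seven carbons that runs C2, C9, C7, C6, C1, C3, C11. Three double bonds lie along it: C9-C2, C6-C7 and C3-C1. The bonds C7-C9, C1-C6 and C11-C3 are single bonds as drawn.

What sits at the two carbons that exchange H11? Both are ends of the chain. C11 is a methyl end: it bears H11 and two further hydrogens, and its one carbon neighbour is C3. C2 is a methylene end: it bears two hydrogens, and its one carbon neighbour is C9. Neither end carries a substituent.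

Where is the substituent of the chain? It stands on C6, the middle carbon, with three chain carbons on either side. C6 bears a phenoxy group, whose oxygen links the chain to a phenyl ring of six carbons. C9, C7, C1 and C3 each bear one hydrogen.

What happens to the bonds between H11's two ends? C11-C3, C1-C6 and C7-C9 each rise to a double bond. C3-C1, C6-C7 and C9-C2 each drop to a single bond.

What is new in the product? C2 is now a methyl end that bears the former H11, and C11 is now a methylene end. Written without labels, the product is `C=C/C=C(\C=C/C)Oc1ccccc1`, the same structure as the reactant.

Barriers from the reactant at its lowest located minimum, in electronic energy, in the gas phase, on geometries optimised at B3LYP-D3(BJ)/def2-SVP.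

Between B3LYP-D3(BJ)/def2-SVP and B3LYP-D3(BJ)/def2-TZVP this step's barrier moves by +1.7 kcal/mol: from 20.4 kcal/mol to 22.1 kcal/mol. For that change the class's median is +2.1 kcal/mol over 151 steps computed alike; eight of ten lie between +1.8 kcal/mol and +2.7 kcal/mol; this step lies under the lower end of that span. Add the class's median to a barrier at B3LYP-D3(BJ)/def2-SVP: in eight of ten or more of these steps the sum lay within 0.6 kcal/mol of the barrier at B3LYP-D3(BJ)/def2-TZVP; on a next step of the class allow for as much. For this step too the sum came within the allowance: 22.5 kcal/mol, 0.4 kcal/mol from its barrier at B3LYP-D3(BJ)/def2-TZVP.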